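`[H]/N=[CH:4]\C.C[C:8](N)=[O:3]`

Bonds to make and break at C4, H4, C8 and O3, read off this reaction: `[H]/N=[CH:4]\C.C[C:8](N)=[O:3]>>[H]/N=[C:4](\C)[C@:8](C)(N)[OH:3]`. A class means here the same pattern of bonds that form, break or change their order, between the same elements; its members are steps of two public data sets, computed anew.

By label: C8-C4 forms, O3-H4 forms, C4-H4 breaks, and C8-O3 drops to a single bond, all in the same step.

The molecule on the left is ethanimine, the imine of acetaldehyde, neutral and acyclic. C4 is the imine carbon. It carries a methyl group, H4 and a double bond to a nitrogen, and that nitrogen carries one hydrogen of its own. H4 is the one hydrogen on C4.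

The molecule on the right is acetamide, also neutral and acyclic. C8 is the carbonyl carbon, with a methyl group, an amino group and the double bond to O3. O3 has C8 as its one neighbour and carries no hydrogen. Neither molecule has a ring, a formal charge or a stereocentre as drawn.

H4 is bonded to C4 left of the arrow and to O3 right of it, and C8 takes its place on C4. At the saddle point the reacting atoms form a ring of four atoms, running C4, H4, O3, C8. The double bond from C4 to nitrogen stands on both sides of the arrow, and so do both methyl groups and the amino group.

New in the product, one molecule holding every atom of both partners, is the link between C8 and C4. C8 now bears methyl, amino, hydroxyl and the imine carbon C4, and it is a stereocentre, drawn as one configuration. O3 is the hydroxyl oxygen and bears the former H4.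

Gas phase, electronic energies, barriers from the separated molecules; the geometries come from B3LYP-D3(BJ)/def2-SVP. Between B3LYP/def2-SVP and B3LYP-D3(BJ)/def2-SVP this step's barrier moves by -4.3 kcal/mol: from 69.9 kcal/mol to 65.6 kcal/mol. Eight of ten of the 89 steps of its class computed alike show a move between -6.6 kcal/mol and -3.8 kcal/mol, with a median of -4.8 kcal/mol: this step lies inside that span. A next step of this class computed alike: its barrier at B3LYP/def2-SVP plus the class's median, give or take 1.8 kcal/mol, is what to expect at B3LYP-D3(BJ)/def2-SVP: it held in eight of ten or more of these steps. On this step itself 69.9 kcal/mol with the median added gives 65.1 kcal/mol, 0.5 kcal/mol from the 65.6 kcal/mol at B3LYP-D3(BJ)/def2-SVP: within that allowance; without the median added the miss is 4.3 kcal/mol; this step is itself among the 89 steps counted.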